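What could the forecaster see, and what was hidden from it? It saw the drawn reactant `C[C:7]1(N)[C:2](=O)[O:1][CH2:8]1`, the two drawn products `C[C:7](N)=[CH2:8]` and `O=[C:2]=[O:1]`, and the list of bonds that change. It saw no energy and no geometry of the saddle point.

The drawings alone say this. The reactant holds a ring of four atoms: C7, C2, O1 and C8. C7 bears a methyl group and an amino group, and C8 is a methylene carbon. C7-C2 breaks and C8-O1 breaks. C7-C8 rises to a double bond, and C2-O1 rises to a double bond. The four reacting atoms are the ring itself.

How did the forecast run from there? The forecaster reasoned that two single bonds had to be given up while the new double bonds were only partly made, so it expected a real price for the step. The forecaster argued that positive character would develop at C7 as C7-C2 stretched, and that the nitrogen lone pair would take it up. It reasoned that this help should bring the barrier down. The forecaster held that C8 would have no such help, so it expected C7-C2 to be stretched beyond C8-O1 at the saddle point. The forecaster pictured neither bond as gone, and it guessed a transition state standing centrally between the two sides.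

What has to be known first is the geometry. The calculation gives lengths of 1.84 Å for C7-C2 and 2.07 Å for C8-O1 at the transition state. The guess that C7-C2 would be stretched beyond C8-O1 does not hold.

A length alone says nothing on how much of a bond remains, and a second measure is needed: by bond order is meant the Wiberg bond order in the IAO basis, by charge the IAO charge, at B3LYP-D3(BJ)/def2-SVP on the data set's geometries. The calculation then gives a bond order of 0.48 for C7-C2 at the transition state and a bond order of 0.27 for C8-O1. On how far each has come: C7-C2 stands at 46% of its change in bond order, and C8-O1 stands at 71% of its change in bond order. Across both, on average the two breaking bonds stand at 59% of their change in bond order. The two bonds that gain order show a bond order of 1.25 for C7-C8 and a bond order of 1.45 for C2-O1. Where does the charge sit? The calculation finds C7 with a charge of 0.03 e and O1 with a charge of -0.49 e.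

Now the energies, and a convention must stand before them: unless something else is named, an energy here is an electronic energy at B3LYP-D3/TZVP in the gas phase, and a barrier is counted from the reactant as the data set optimised it on its own. The energies are the RGD1 data set's own, at B3LYP-D3/TZVP; the set assigned the saddle point to this reaction with a trained classifier and reports no path followed from it at a DFT level; bond orders and charges are ours, at B3LYP-D3(BJ)/def2-SVP on the data set's geometries. How high is the saddle point? The calculation gives a 40.1 kcal/mol barrier in electronic energy at B3LYP-D3/TZVP in the gas phase (above the reactant as the data set optimised it on its own). What do the two sides differ by? The calculation gives a reaction energy of -23.7 kcal/mol in electronic energy at B3LYP-D3/TZVP in the gas phase (between the molecules of the two sides, each as the data set optimised it on its own). For the back reaction it gives a reverse barrier of 63.8 kcal/mol in electronic energy at B3LYP-D3/TZVP in the gas phase (above the separate products, each as the data set optimised it on its own).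

That leaves the guesses, one at a time. On the carbon-carbon bond of the ring: the blind forecast of 2.10 Å for C7-C2 at the transition state came out 0.26 Å too long. On the carbon-oxygen bond: the forecast of 1.95 Å for C8-O1 came out 0.12 Å too short, which counts as a hit. On where the saddle point stands: the blind forecast that the transition state would be central holds: the saddle point is central. On the height: the blind forecast of 35.0 kcal/mol for the barrier in electronic energy at B3LYP-D3/TZVP in the gas phase (above the reactant as the data set optimised it on its own) came out 5.1 kcal/mol too low.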